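Which bonds change in the step `C[C@@H:5]1[CH2:2][C@H:7](C)[CH2:6]1>>C[CH:7]=[CH2:2].C[CH:5]=[CH2:6]`, and where does its barrier stand among steps of its kind? C5 and C7 each carry a methyl group and one hydrogen, and C2 and C6 are methylene carbons with two hydrogens each. A class here gathers steps in which the same bonds change; in this step two carbon-carbon bonds break and two carbon-carbon single bonds become double bonds; its fellow members are steps that start from one molecule, from two public data sets, recomputed here. Membership goes by the changing bonds and by which of them share an atom, not by what else the molecule bears; the largest member has 10 non-hydrogen atoms.

The reactant is a dimethylcyclobutane: a saturated carbocycle of four carbons in which C2 and C6 each link C5 to C7, with the two methyl groups on ring carbons that share no bond. Both C5 and C7 are drawn as stereocentres. Every ring bond joins a methyl-bearing carbon to a methylene carbon, and the step treats these bonds in two pairs. C7-C6 breaks and C2-C5 breaks, and these two bonds share no atom. C7-C2 rises to a double bond and C5-C6 rises to a double bond. At the saddle point the reacting atoms C2, C5, C6 and C7 form a ring of four atoms. The products are two molecules of propene, each with one new double bond, C7 to C2 in one and C5 to C6 in the other; C7 and C5 each bear a methyl group and one hydrogen, and C2 and C6 are now methylene ends.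

Counted from the minimum at the reactant end of the path: electronic energies, gas phase, geometries from B3LYP-D3(BJ)/def2-SVP throughout. 96.5 kcal/mol at B3LYP/def2-SVP, 95.2 kcal/mol at B3LYP-D3(BJ)/def2-SVP: this step's barrier moves by -1.3 kcal/mol between the two. In its class, 67 steps computed alike, the same change comes to -0.5 kcal/mol in the median and to between -1.0 kcal/mol and -0.1 kcal/mol in eight of ten: this step lies under the lower end of that span. The class's median move is small, -0.5 kcal/mol, so it is the allowance that counts; take the barrier at B3LYP/def2-SVP of a next step computed alike and add the median of its class; the barrier at B3LYP-D3(BJ)/def2-SVP should lie within 0.5 kcal/mol of that: the sum lay that near in eight of ten or more of the steps counted. This step's own barriers, 96.5 kcal/mol at B3LYP/def2-SVP and 95.2 kcal/mol at B3LYP-D3(BJ)/def2-SVP, differ by 1.3 kcal/mol; adding the median gives 96.0 kcal/mol and leaves 0.8 kcal/mol: outside the allowance. This step belongs to the 67 steps counted.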